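Which bonds have to be made and broken in `[CH:4]#[N+:3][CH2-:6].CO/[CH:1]=[CH:8]/C=O>>CO[C@@H:1]1[CH2:6][N:3]=[CH:4][C@H:8]1C=O`, and how high is the barrier?

C4-C8 and C6-C1 have to be made, and no bond has to be broken outright. C8-C1 drops to a single bond. The step drawn here, read from left to right, is a 1,3-dipolar cycloaddition of a nitrile ylide to an alkene.

Take the two molecules in turn. The ylide, `[CH:4]#[N+:3][CH2-:6]`, is a chain of three heavy atoms: C4, N3 and C6. C4 is a terminal carbon with one hydrogen, tied to N3 by a triple bond. N3 carries the formal positive charge and has a single bond to C6. C6 is a methylene end and carries the formal negative charge, so the ylide has no net charge.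

The alkene, `CO/[CH:1]=[CH:8]/C=O`, has its carbon-carbon double bond between C1 and C8, with one hydrogen on each of these two carbons. C1 bears a methoxy group, joined through its oxygen. C8 bears a formyl group, joined through its carbonyl carbon. The two groups are drawn trans across the double bond.

The labels pair the ends. The terminal carbon C4 of the ylide meets C8, the alkene carbon with the formyl group. The methylene end C6 meets C1, the alkene carbon with the methoxy group. That makes three reacting atoms from the ylide and two from the alkene.

The product, `CO[C@@H:1]1[CH2:6][N:3]=[CH:4][C@H:8]1C=O`, holds a new five-membered ring of C1, C6, N3, C4 and C8. N3 now bears no formal charge and has a double bond to C4, which keeps its one hydrogen. C6 is a ring methylene. C1 and C8 are saturated ring carbons with one hydrogen each, drawn as stereocentres, and they still bear the methoxy and the formyl group.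

Both barriers count from the separated molecules, at B3LYP-D3(BJ)/def2-SVP, with geometries and harmonic frequencies of that level, as ideal gases at 298.15 K and 1 atm each; in this class two molecules meet at the saddle point. The Gibbs free energy of activation is the electronic barrier plus the changes in zero-point energy and thermal enthalpy, plus the entropy term, which is minus the temperature times the change in entropy. A correction of +12.5 kcal/mol leads from 5.6 kcal/mol in electronic energy to 18.1 kcal/mol in free energy. Two molecules become one unit at the saddle point, so free motion turns into vibration: the entropy term alone comes to +12.0 kcal/mol. 104 reactions counted for the class: a median correction of +13.2 kcal/mol, four in five between +12.6 kcal/mol and +13.8 kcal/mol; here it lies under that range. What to try on a further reaction of the class: add 13.2 kcal/mol, allow a margin of 0.6 kcal/mol; at least four cases in five stayed inside that. Here: 18.8 kcal/mol by the sum, 18.1 kcal/mol by the calculation: 0.7 kcal/mol apart, outside the margin.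

How often such an estimate holds was counted on some computed cases of the class; for further cases it may hold less often.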